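Exam question: for the step `O=[S@@:7]1[CH2:8][C:1](c2ccncc2)=[CH:3][CH2:6][O:2]1>>O=[S:7]=[O:2].c1cc([C:1](=[CH2:8])[CH:3]=[CH2:6])ccn1`, what happens along the path and how high is the barrier?

Answer: at the reactant end of the path every bond stands as drawn in `O=[S@@:7]1[CH2:8][C:1](c2ccncc2)=[CH:3][CH2:6][O:2]1`. The ring has six atoms, S7, C8, C1, C3, C6 and O2, joined in that sequence and closed from O2 back to S7. S7 carries a further oxygen outside the ring, and C1 carries a pyridine ring, attached at the position opposite its nitrogen. C1 and C3 share the one carbon-carbon double bond of the ring, while C8 and C6 are methylene carbons, C8 bound to S7 and C6 bound to O2. As drawn, from left to right, this step is a retro-hetero-Diels-Alder loss of sulfur dioxide from a sultine to a diene.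

The drawn products are `O=[S:7]=[O:2]` and `[CH2:6]=[CH:3][C:1](=[CH2:8])c1ccncc1`. Comparing the two sides, C8-S7 breaks and C6-O2 breaks, so the ring opens at two places and S7 leaves with both of its oxygens. In the same step C8-C1 rises to a double bond, C3-C6 rises to a double bond, C1-C3 drops to a single bond and O2-S7 rises to a double bond. The four carbons C8, C1, C3 and C6 stay joined as one chain, with the pyridine ring still on C1.

What follows is electronic energy at B3LYP-D3(BJ)/def2-SVP in the gas phase wherever nothing else is named, with each barrier counted from the minimum at the reactant end of the path. Charges are IAO charges and bond orders are Wiberg bond orders in the IAO basis.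

What lengths and bond orders do C8-S7 and C6-O2 have at the start of the stretch? At 1% of the stretch of the path in which the bonds change the electronic energy at B3LYP-D3(BJ)/def2-SVP in the gas phase is 2.8 kcal/mol above the minimum at the reactant end of the path, with C8-S7 at 1.88 Å (bond order 0.80), C6-O2 at 1.46 Å (0.91).

Where does the transition state lie? The transition state lies at 51% of the stretch of the path in which the bonds change. What lengths and bond orders do the same two bonds have there? At 51% of the stretch of the path in which the bonds change the electronic energy at B3LYP-D3(BJ)/def2-SVP in the gas phase is 19.4 kcal/mol above the minimum at the reactant end of the path, with C8-S7 at 2.23 Å (bond order 0.44), C6-O2 at 2.00 Å (0.37).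

How high is that saddle point? The calculation finds a barrier in electronic energy above the minimum at the reactant end of the path at B3LYP-D3(BJ)/def2-SVP in the gas phase that comes to 19.4 kcal/mol. Beside it stands a barrier in electronic energy above the minimum at the reactant end of the path at ωB97M-V/def2-TZVP//B3LYP-D3(BJ)/def2-SVP in the gas phase that comes to 23.7 kcal/mol.

How far have the two breaking bonds come at that point, taken as a pair? The two breaking bonds have made 58% of their change in bond order at the transition state, on average: by that measure (under 40% early, over 60% late) it is central; where it lies on the way, in per cent of the stretch, is another measure. Along the path the bonds change in one stage.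

Beyond the saddle point, C8-S7 and C6-O2 are again the bonds to read: at 75% of the stretch of the path in which the bonds change the electronic energy at B3LYP-D3(BJ)/def2-SVP in the gas phase is 15.5 kcal/mol above the minimum at the reactant end of the path, with C8-S7 at 2.44 Å (bond order 0.22), C6-O2 at 2.31 Å (0.13). At 75% of that stretch the path is not yet at its end: the energy there lies 5.6 kcal/mol above the minimum at the product end of the path. The step carries a 9.9 kcal/mol reaction energy in electronic energy between the minima at the two ends of the path at B3LYP-D3(BJ)/def2-SVP in the gas phase.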